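What sits at the reacting atoms? Read it off the drawing: `O=C1CC[N+:3](=[CH2:4])[N-:6]1.COCC[C:2]#[CH:5]>>COCC[C:2]1=[CH:5][N:6]2C(=O)CC[N:3]2[CH2:4]1`. The step drawn here, read from left to right, is a 1,3-dipolar cycloaddition of an azomethine imine to an alkyne.

Take the left-hand molecule. You see a five-membered ring of N3, N6, a carbonyl carbon and two methylene carbons. N3 carries the positive formal charge and a double bond out of the ring to C4, a methylene end with two hydrogens. N6 carries the negative formal charge, and its neighbours are N3 and the carbonyl carbon. And the partner? It is a terminal alkyne: C5 carries one hydrogen, and C2 carries a methoxyethyl chain. Which bonds change? Two bonds form: C4-C2 forms between the methylene end and the alkyne carbon with the chain, and N6-C5 forms between the negatively charged nitrogen and the alkyne carbon with the hydrogen. C4-N3 drops to a single bond, and C2-C5, a triple bond as drawn, drops to a double bond. What is new in the product? You now have a second five-membered ring, made of C2, C5, N6, N3 and C4, which shares both nitrogens with the old ring. C4 is a ring methylene, C2 bears the chain and C5 its hydrogen on the ring double bond, and neither nitrogen bears a formal charge.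

B3LYP-D3(BJ)/def2-SVP for energies, geometries and harmonic frequencies alike, ideal gases at 298.15 K and 1 atm each; in this class two molecules meet at the saddle point, and barriers count from the separated molecules. From electronic to Gibbs free energy a barrier adds three changes: zero-point energy, thermal enthalpy, and entropy times minus the temperature. This step's barrier is 8.7 kcal/mol in electronic energy and 22.6 kcal/mol in free energy: a correction of +13.9 kcal/mol. At the saddle point the two partners travel and tumble as one body; the free motion that is lost shows in the entropy term, +13.2 kcal/mol by itself. With 392 of the class's steps counted the median correction is +13.9 kcal/mol; four in five range from +12.7 kcal/mol to +15.4 kcal/mol; the step told here lies inside that range. Once 13.9 kcal/mol was added, the electronic barrier came within the margin, 1.5 kcal/mol, of the barrier in free energy in at least four of five counted steps; estimate a further step likewise. Checked on this step itself: 22.6 kcal/mol from the rule, 22.6 kcal/mol from the calculation, a distance of 0.0 kcal/mol, inside the margin.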